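`[CH2:7]=[N+:6]=[N-:3].CC(=O)N(C)[C:5](C)=[CH2:1]`

C7-C1 forms, N3-C5 forms, C7-N6 drops to a single bond and C1-C5 drops to a single bond. Those four changes are what I read off when I set the two starting materials side by side, and the whole reaction is written `[CH2:7]=[N+:6]=[N-:3].CC(=O)N(C)[C:5](C)=[CH2:1]>>CC(=O)N(C)[C@@:5]1(C)[N:3]=[N:6][CH2:7][CH2:1]1`.

One starting material is diazomethane, `[CH2:7]=[N+:6]=[N-:3]`. It is a chain of three heavy atoms. C7 carries two hydrogens and is doubly bonded to N6, which bears the formal positive charge, and N6 is doubly bonded to the terminal N3, which bears the formal negative charge. This molecule has no substituent beyond those two hydrogens.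

The other is `CC(=O)N(C)[C:5](C)=[CH2:1]`, a small amide with an alkene on its nitrogen. The two alkene carbons are different. C1 is a bare methylene end with two hydrogens. C5 carries no hydrogen: it holds a methyl group and the amide nitrogen. That nitrogen in turn bears a methyl group of its own and an acetyl group, so the carbonyl carbon stands two bonds away from C5.

The product is `CC(=O)N(C)[C@@:5]1(C)[N:3]=[N:6][CH2:7][CH2:1]1`, a five-membered ring with two neighbouring nitrogens. Walking round it from C5, one meets N3, N6, C7 and C1, and then C5 again. N3 and N6 are joined by a double bond, the one double bond in the ring. C7 and C1 are now adjacent ring methylenes, each with its two hydrogens. Both groups from the alkene stay on C5: the methyl group and the amide nitrogen, which keeps its methyl and acetyl groups. C5 is thus a ring carbon with four different neighbours, namely N3, C1, the methyl carbon and the amide nitrogen, and the product is drawn with one configuration at that carbon.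

A card of this reaction's class is counted over 55 reactions that we have computed ourselves, each with a path that joins its two ends; each is, as drawn, a 1,3-dipolar cycloaddition of a diazo compound to an alkene; all of them are computed here along the path that bonds the substituted carbon of the alkene to the nitrogen end of the dipole, pair a diazo compound with a 1,1-disubstituted alkene, and vary in the group on the diazo carbon and in the second group on the carbon that bears a methyl group. A barrier counts from the separated molecules; all energies are electronic, at ωB97M-V/def2-TZVP//B3LYP-D3(BJ)/def2-SVP in the gas phase. The card's median barrier is 16.9 kcal/mol, and eight of ten of its barriers lie between 11.4 kcal/mol and 22.4 kcal/mol. As an estimate for a member left out, the median of the others has a mean absolute error of 3.8 kcal/mol; for 31% of the members it lies within two kcal/mol. Left out in its turn, this reaction is given 16.7 kcal/mol. Calculated, the barrier is 17.8 kcal/mol. That lies inside the span of the card's middle eight tenths. At 1.1 kcal/mol too low, the estimate's miss is smaller than the card's mean error of 3.8 kcal/mol. At the saddle point, C7-C1: between 2.11 Å and 2.24 Å in eight of ten of the card's reactions, 2.20 Å by the card's estimate, 2.18 Å in the calculation; N3-C5: between 2.21 Å and 2.47 Å in eight of ten of the card's reactions, 2.32 Å by the card's estimate, 2.39 Å in the calculation. As judged by how far its bonds have changed, the saddle point is early.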